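Which bonds have to be made and broken in `C1CC([C@@H:3]2[C@H:8]3[CH:4]=[CH:10][C@H:6]([CH:1]=[CH:9]3)[CH2:7]2)C1>>[cH:10]1[cH:4][cH:8][cH:9][cH:1][cH:6]1.C1CC([CH:3]=[CH2:7])C1`, and what barrier does the step have?

As drawn, from left to right, this step is a retro-Diels-Alder loss of an alkene from a bicyclooctadiene to an arene.

Two bonds break, C8-C3 and C6-C7, and no two atoms that stand apart in the reactant become bonded. Look at the reactant, `[CH:10]1=[CH:4][C@H:8]2[CH:9]=[CH:1][C@@H:6]1[CH2:7][C@@H:3]2C1CCC1`, as a bicycle with two bridgehead carbons, C8 and C6, each bearing one hydrogen. Three bridges join them. C4 and C10 form one bridge, drawn with a double bond between them. C9 and C1 form a second bridge, also drawn with a double bond. C3 and C7 form the third bridge, which is saturated. C3 is bonded to C8 and bears one hydrogen and a cyclobutyl group, a four-membered ring. C7 is bonded to C6 and is a methylene group. New on one side is the benzene ring `[cH:10]1[cH:4][cH:8][cH:9][cH:1][cH:6]1`, built on C8, C4, C10, C6, C1 and C9, with one hydrogen on each carbon. New on the other side is the alkene `[CH2:7]=[CH:3]C1CCC1`, in which C7-C3 rises to a double bond.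

The geometries come from B3LYP-D3(BJ)/def2-SVP; the barriers, electronic energies in the gas phase, count from the reactant at its lowest located minimum. This step's barrier is 28.8 kcal/mol at B3LYP/def2-SVP and 27.7 kcal/mol at B3LYP-D3(BJ)/def2-SVP: it moves by -1.1 kcal/mol. Eight of ten of the 124 steps of its class computed alike show a move between -1.5 kcal/mol and -0.8 kcal/mol, with a median of -1.1 kcal/mol: this step lies inside that span. Take the barrier at B3LYP/def2-SVP of a next step computed alike and add the median of its class; the barrier at B3LYP-D3(BJ)/def2-SVP should lie within 0.4 kcal/mol of that: of the steps counted, eight of ten or more bear that out. This step's own barriers, 28.8 kcal/mol at B3LYP/def2-SVP and 27.7 kcal/mol at B3LYP-D3(BJ)/def2-SVP, differ by 1.1 kcal/mol; once the median is added the distance is 0.0 kcal/mol (the sum: 27.7 kcal/mol): within the allowance. This step is one of the 124 steps counted.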